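The forecaster saw the structures, the bonds that change, the level, the medium and what was asked. It saw no number of the calculation. I begin where it began, with the drawing.

Here is the step: `C1CC1[C:6]([CH:1]=[C:8]=[O:3])=[O:4].C[C:9]#[C:7]C>>C[c:9]1[o:4][c:6](C2CC2)[cH:1][c:8](=[O:3])[c:7]1C`.

As drawn, from left to right, this step is a [4+2] cycloaddition of an alpha-oxoketene with an alkyne to a 4H-pyran-4-one.

Partner A is `[O:3]=[C:8]=[CH:1][C:6](=[O:4])C1CC1`, which bears C1, O3, O4, C6 and C8, and partner B is `C[C:9]#[C:7]C`, which bears C7 and C9.

I read partner A along its chain. C8 is bonded to O3 and to C1. C1 bears one hydrogen and is joined to C6. C6 carries O4 and the cyclopropyl ring. So O4, C6, C1 and C8 make a chain of four atoms. Partner B is a triple bond between C9 and C7, with a methyl group on each carbon. I commit to the bookkeeping now. Two bonds must form: O4-C9 and C8-C7. C1-C8 drops to a single bond. O4-C6 drops to a single bond. C6-C1 rises to a double bond. C9-C7 drops from a triple to a double bond. The product carries a six-membered ring. The cyclopropyl ring and both methyl groups ride along unchanged in the drawing.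

Now I retell how the forecaster reasoned. The forecaster reasoned that C8 was the most electrophilic site of partner A. It reasoned that partner B would be mildly nucleophilic at both carbons. The forecaster concluded that C8-C7 would run well ahead of O4-C9. It expected C8-C7 to be the tighter contact at the transition state. It expected O4-C9 to stay long, with a contact still largely electrostatic at that stage. The forecaster argued that an unactivated alkyne and lost ketene stabilization should push the barrier up, and that the in-plane ketene orbital should keep the distortion penalty in check. It guessed one figure for that barrier. The forecaster expected the transition state to be neither early nor late but central.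

I write those guesses down and open the calculation. Geometry comes first. I start with the carbon-carbon contact. The optimised structure has C8-C7 measuring 1.90 Å at the transition state. The forecast of 2.15 Å for C8-C7 is 0.25 Å longer than the calculated value.

The carbon-oxygen contact is my second stop. The same structure has O4-C9 measuring 2.37 Å. The forecast of 2.45 Å for O4-C9 is 0.08 Å longer than the calculated value and counts as a hit.

I want a yardstick for both distances. The product has C8-C7 measuring 1.48 Å at the product end of the path and O4-C9 measuring 1.37 Å.

Energy is the next question. Energies are given in electronic energy at ωB97M-V/def2-TZVP//B3LYP-D3(BJ)/def2-SVP in the gas phase, unless something else is named, and a barrier is counted from the complex of the two partners. How high is the climb? The calculation arrives at a barrier in electronic energy above the complex of the two partners at ωB97M-V/def2-TZVP//B3LYP-D3(BJ)/def2-SVP in the gas phase that comes to 25.7 kcal/mol. The blind forecast of 24.0 kcal/mol for the barrier in electronic energy above the complex of the two partners at ωB97M-V/def2-TZVP//B3LYP-D3(BJ)/def2-SVP in the gas phase lies 1.7 kcal/mol under the calculated value and counts as a hit.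

The step as a whole has a reaction energy in electronic energy between the minima at the two ends of the path at ωB97M-V/def2-TZVP//B3LYP-D3(BJ)/def2-SVP in the gas phase that comes to -50.1 kcal/mol.

Then I ask how the frontier orbitals of the two partners lie. Partner A has the HOMO of partner A at -7.1 eV at B3LYP-D3(BJ)/def2-SVP and the LUMO of partner A at -1.6 eV at B3LYP-D3(BJ)/def2-SVP. Partner B has the HOMO of partner B at -6.8 eV at B3LYP-D3(BJ)/def2-SVP and the LUMO of partner B at 1.5 eV at B3LYP-D3(BJ)/def2-SVP. Which pairing is the narrower one? The gap from the HOMO of partner B to the LUMO of partner A at B3LYP-D3(BJ)/def2-SVP, 5.1 eV, is smaller than the gap from the HOMO of partner A to the LUMO of partner B at B3LYP-D3(BJ)/def2-SVP, 8.6 eV.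

I move on to the electrons. By bond order is meant the Wiberg bond order in the IAO basis, by charge the IAO charge, at B3LYP-D3(BJ)/def2-SVP. Charge comes next. Partner A has taken up 0.30 e of charge at the transition state, and partner B has given up 0.30 e of charge at the transition state. Atom by atom, I pair each start with its saddle point. The ketene end shows 0.50 e on C8 at the reactant end of the path, then 0.40 e on C8 at the transition state. The oxygen of the ring-to-be shows -0.47 e on O4 at the reactant end of the path, then -0.50 e on O4 at the transition state. On the alkyne I find -0.05 e on C9 at the reactant end of the path, then 0.15 e on C9 at the transition state. Its other carbon has -0.08 e on C7 at the reactant end of the path, then -0.07 e on C7 at the transition state.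

Now the bonds themselves. The new pair shows C8-C7 with a bond order of 0.46 and O4-C9 with a bond order of 0.11. The chain of partner A shows C1-C8 with a bond order of 1.42, C6-C1 with a bond order of 1.21 and O4-C6 with a bond order of 1.59. The ketene oxygen and the alkyne bond show O3-C8 with a bond order of 1.83 and C9-C7 with a bond order of 2.31.

How far have the new bonds come? C8-C7 has covered 44% of the way to its product bond order. O4-C9 has covered 11% of the way to its product bond order. The two forming bonds have made 27% of their change in bond order on average. The blind forecast that the transition state would be central does not hold: this is an early transition state.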